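`C=C[C:7]#[N+:5][O-:8].CO[C@@H](C)[CH:1]=[O:4]`

Five atoms make up the ring in which the bonds change: C7, N5 and O8 from one molecule, C1 and O4 from the other. Here is the step as drawn: `C=C[C:7]#[N+:5][O-:8].CO[C@@H](C)[CH:1]=[O:4]>>C=C[C:7]1=[N:5][O:8][C@H:1]([C@H](C)OC)[O:4]1`. As drawn, from left to right, this step is a 1,3-dipolar cycloaddition of a nitrile oxide to a carbonyl group.

Reading the drawing, C7-O4 and O8-C1 are the two new bonds. The oxygen O8 goes to the carbonyl carbon C1, and the carbonyl oxygen O4 goes to C7. O4-C1 drops to a single bond. C7-N5 is drawn triple on the left and double on the right. The formal charges on N5 and O8 are gone from the product, which is neutral throughout. The vinyl group stays on C7 and is a bystander in the drawing, and the side chain with the methoxy group stays on C1, which becomes a new stereocentre.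

Now the open questions. How high is the barrier of this step? Counted from where? How far does the number move with the method? What does a continuum solvent do to it? And where does the step end?

Convention for these notes: the level is ωB97M-V/def2-TZVP//B3LYP-D3(BJ)/def2-SVP in the gas phase and the energies are given in electronic energy, unless something else is named; a barrier is counted from the separated molecules. The headline number for the saddle point is a barrier in electronic energy above the separated molecules at ωB97M-V/def2-TZVP//B3LYP-D3(BJ)/def2-SVP in the gas phase that comes to 10.1 kcal/mol.

Next, the starting point. The same saddle point also carries a barrier in electronic energy above the complex of the two partners at ωB97M-V/def2-TZVP//B3LYP-D3(BJ)/def2-SVP in the gas phase that comes to 15.3 kcal/mol. And the distance between the two zeros? Counted from the complex of the two partners the barrier in electronic energy at B3LYP-D3(BJ)/def2-SVP in the gas phase is 7.5 kcal/mol higher than counted from the separated molecules. Keep basis-set superposition in mind: with a double-zeta basis, partners that sit close use each other's basis functions, so the complex and the saddle point both come out a few kcal/mol too low relative to the separated molecules.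

Now keep the structures fixed and swap the method. On the geometries optimised at B3LYP-D3(BJ)/def2-SVP, the saddle point's and those of the minima on both sides, the barrier in electronic energy above the separated molecules in the gas phase comes to 7.8 kcal/mol at B3LYP-D3(BJ)/def2-SVP, 9.2 kcal/mol at M06-2X/6-31G(d), 8.7 kcal/mol at PBE0-D3(BJ)/def2-SVP and 10.1 kcal/mol at ωB97M-V/def2-TZVP. Two shifts belong in the notes beside that line-up. In electronic energy in the gas phase, the change from B3LYP-D3(BJ)/def2-SVP to M06-2X/6-31G(d)//B3LYP-D3(BJ)/def2-SVP raises the barrier, counted from the separated molecules, by 1.4 kcal/mol. In electronic energy in the gas phase, the change from B3LYP-D3(BJ)/def2-SVP to PBE0-D3(BJ)/def2-SVP//B3LYP-D3(BJ)/def2-SVP moves the barrier, counted from the separated molecules, by 0.9 kcal/mol, which counts as about the same.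

Last, the surroundings. The first solvent comes with two continuum treatments. Going from the gas phase to a conductor-like polarizable continuum model of acetonitrile at B3LYP-D3(BJ)/def2-SVP, in electronic energy, raises the barrier, counted from the separated molecules, by 3.1 kcal/mol. Going from the gas phase to the SMD (solvation model based on density) continuum model of acetonitrile at B3LYP-D3(BJ)/def2-SVP, in electronic energy, raises the barrier, counted from the separated molecules, by 2.8 kcal/mol. The second solvent comes with two as well. Going from the gas phase to a conductor-like polarizable continuum model of toluene at B3LYP-D3(BJ)/def2-SVP, in electronic energy, raises the barrier, counted from the separated molecules, by 1.6 kcal/mol. Going from the gas phase to the SMD (solvation model based on density) continuum model of toluene at B3LYP-D3(BJ)/def2-SVP, in electronic energy, raises the barrier, counted from the separated molecules, by 2.1 kcal/mol.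

Where does the step lead? It leads to `C=C[C:7]1=[N:5][O:8][C@H:1]([C@H](C)OC)[O:4]1`, a ring of five atoms with C7-O4 and O8-C1 in place. The path shows a -27.4 kcal/mol reaction energy in electronic energy between the minima at the two ends of the path at B3LYP-D3(BJ)/def2-SVP in the gas phase. The step ends with a -36.5 kcal/mol reaction energy in electronic energy between the minima at the two ends of the path at ωB97M-V/def2-TZVP//B3LYP-D3(BJ)/def2-SVP in the gas phase.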